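The bonds to be made and broken are read from the labels of the reaction as drawn: `CC(=O)[C:5]#[N+:7][N-:1]C.CN(C)C(=O)[C:3]#[N:9]>>CC(=O)[c:5]1[n:7][n:1](C)[c:3](C(=O)N(C)C)[n:9]1`. The step drawn here, read from left to right, is a 1,3-dipolar cycloaddition of a nitrile imine to a nitrile. C5-N9 and N1-C3 are the two new bonds, and no drawn bond breaks outright. In a drawing with localised bonds, C5-N7 and N9-C3, each a triple bond on the reactant side, drop to double bonds. The nitrile imine is a chain of three atoms: C5 is triply bonded to N7, which bears the formal positive charge, and N7 is singly bonded to N1, which bears the formal negative charge. C5 carries an acetyl group and N1 carries a methyl group. The nitrile is a cyano group, C3 triply bonded to N9, on the carbonyl carbon of a dimethylamide group; N9 carries no substituent. The product is a neutral triazole, a five-membered ring running C5, N7, N1, C3, N9, with two carbons and three nitrogens. One set of geometries, optimised at B3LYP-D3(BJ)/def2-SVP, serves both levels; electronic energies in the gas phase are used throughout; a reaction energy is the difference between the separate, relaxed molecules of the two sides. The reaction energy of this step is -87.7 kcal/mol at B3LYP-D3(BJ)/def2-SVP, -77.1 kcal/mol at B3LYP-D3(BJ)/def2-TZVP; the shift is +10.6 kcal/mol. Over 63 counted steps of this class, shifts run from +8.1 kcal/mol to +10.5 kcal/mol in eight cases of ten, with a median of +9.2 kcal/mol; this step is among those counted and lies over that span. For a further step in this class, add 9.2 kcal/mol to the value at B3LYP-D3(BJ)/def2-SVP, and the result estimates that step's reaction energy at B3LYP-D3(BJ)/def2-TZVP, give or take 1.3 kcal/mol, that span's farthest reach from its median; the margin tells how well the one level can stand in for the other in this class, not how accurate either is. Worked on this step, -87.7 kcal/mol plus 9.2 kcal/mol makes -78.5 kcal/mol; at B3LYP-D3(BJ)/def2-TZVP the calculation gives -77.1 kcal/mol, 1.4 kcal/mol away, outside the margin.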